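`[CH2:9]=[N+:6]=[N-:1].COC(=O)c1ccc([C:7]#[CH:5])cc1>>COC(=O)c1ccc([C:7]2=[CH:5][CH2:9][N:6]=[N:1]2)cc1`

`[CH2:9]=[N+:6]=[N-:1].Fc1c(F)c(F)c([C:7]#[CH:5])c(F)c1F>>Fc1c(F)c(F)c([C:7]2=[CH:5][CH2:9][N:6]=[N:1]2)c(F)c1F`

The two reactions shown share their class: either one, taken from left to right as drawn, is a 1,3-dipolar cycloaddition of a diazo compound to an alkyne.

The single change between the two structures is the group on C7: 4-(methoxycarbonyl)phenyl in the 4-(methoxycarbonyl)phenyl member, pentafluorophenyl in the pentafluorophenyl member. In the 4-(methoxycarbonyl)phenyl member the benzene ring bears an ester group opposite its link to C7; in the pentafluorophenyl member fluorine occupies all five remaining ring positions. On the left-hand side of each reaction stand two separate molecules. One is the diazo compound, a chain of C9, N6 and N1, with a formal positive charge on N6 and a formal negative charge on N1; C9 is a methylene end. The other is a terminal alkyne, with C5 bearing hydrogen and C7 bearing the varied group. The right-hand side is one molecule, with a five-membered ring of C7, C5, C9, N6 and N1 and neither formal charge. In both members C9-C5 forms and N1-C7 forms, and these two new bonds link the ends of the chain to the alkyne carbons. C9-N6 drops to a single bond. C5-C7 drops to a double bond. No bond of the left-hand side is gone altogether. The varied group sits directly on C7, an atom whose bonds change, on both sides: on an alkyne carbon at the left, on a ring carbon at the right. Its ester group and its fluorine atoms lie further off, on the benzene ring.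

Both reaction energies are defined alike: the difference between the separate, relaxed molecules of the two sides, with the left-hand side subtracted; neither the kind of energy nor the level changes: each number is an electronic reaction energy at B3LYP-D3(BJ)/def2-SVP; the same structures, those optimised in the gas phase, are used in both media; two reaction energies within 1.0 kcal/mol of each other are too close to call; otherwise the more negative one is named as the lower. In the gas phase the 4-(methoxycarbonyl)phenyl member shows a reaction energy of -56.2 kcal/mol, the pentafluorophenyl member one of -54.3 kcal/mol: the 4-(methoxycarbonyl)phenyl member is lower in reaction energy by 1.9 kcal/mol. In a conductor-like polarizable continuum model of acetonitrile the reaction energy of the 4-(methoxycarbonyl)phenyl member is -57.6 kcal/mol and that of the pentafluorophenyl member -56.1 kcal/mol: a difference of 1.5 kcal/mol, and the 4-(methoxycarbonyl)phenyl member lies lower. Run the pentafluorophenyl member's reaction forwards and the 4-(methoxycarbonyl)phenyl member's backwards, on paper: the energy of that exchange is the pentafluorophenyl member's reaction energy less the 4-(methoxycarbonyl)phenyl member's. Between the gas phase and the conductor-like model of acetonitrile the shifts in reaction energy are -1.4 kcal/mol for the 4-(methoxycarbonyl)phenyl member, -1.8 kcal/mol for the pentafluorophenyl member; the difference reads +1.9 kcal/mol in the gas phase and +1.5 kcal/mol in the conductor-like model of acetonitrile and so changes by 0.4 kcal/mol. The count for this class covers 329 pairs built from 315 reactions: a reaction energy shifts by 1.0 kcal/mol in the median, a difference by 0.6 kcal/mol (sizes only); eight in ten differences change by 1.6 kcal/mol at most; a lower member can be named in the gas phase in 261 pairs: in the conductor-like model of acetonitrile the same member is lower in 227, the other in none, and the call is too close in 34; that count includes this pair. For a pair of the class that was not counted, the difference in the gas phase is kept as the estimate in the conductor-like model of acetonitrile, with 1.6 kcal/mol either way covering eight cases out of ten; in 227 of the 261 ranked pairs the lower member stays the same; the 0.6 kcal/mol of a difference compares with 1.0 kcal/mol for a reaction energy on its own: larger, though not double; the counts compare one setting with the other and give no verdict on the continuum model. Held against that rule, this pair's difference changes by 0.4 kcal/mol, within the rule's 1.6 kcal/mol; the ranking is the same both times: the 4-(methoxycarbonyl)phenyl member lies lower in the gas phase and in the conductor-like model of acetonitrile.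

How often such an estimate holds was counted on some computed cases of the class; for further cases it may hold less often.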